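`[CH:8]#[N+:5][CH2-:2].C[C:7]#[C:1]c1ccoc1`

What does putting a phenyl group in place of the hydrogen on C8 do to the barrier and to the transition state of this ring closure?

Both reactions use the same partner, `C[C:7]#[C:1]c1ccoc1`, with a methyl group on C7 and a furan ring on C1. Both also use the same three-atom unit in the other molecule: C8 joined to N5, and N5 joined to C2, with a formal positive charge on N5 and a formal negative charge on the methylene end C2. The hydrogen member is drawn as `[CH:8]#[N+:5][CH2-:2].C[C:7]#[C:1]c1ccoc1>>C[C:7]1=[C:1](c2ccoc2)[CH:8]=[N:5][CH2:2]1`, and the phenyl member as `c1ccc([C:8]#[N+:5][CH2-:2])cc1.C[C:7]#[C:1]c1ccoc1>>C[C:7]1=[C:1](c2ccoc2)[C:8](c2ccccc2)=[N:5][CH2:2]1`. In each reaction C8-C1 forms and C2-C7 forms in the same step. C1-C7 and N5-C8 are each a triple bond in the reactants and a double bond in the product. Each product holds a five-membered ring.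

The one difference is the group on C8: hydrogen in `[CH:8]#[N+:5][CH2-:2]`, phenyl in `[CH2-:2][N+:5]#[C:8]c1ccccc1`. The change therefore sits directly on a reacting atom, one that gains a bond. C2, the other reacting end of that molecule, is separated from C8 by N5 and carries the same two hydrogens in both members.

Three questions are open. Does the group on C8 alter the barrier, and by how much? Does C8-C1, the bond at the changed atom, differ between the members at the transition state, and does C2-C7 at the far end? Where does each reaction end?

The energies come first, and the level is ωB97M-V/def2-TZVP//B3LYP-D3(BJ)/def2-SVP in the gas phase and the energies are given in electronic energy, unless something else is named; a barrier is counted from the separated molecules. In the calculation, going from the hydrogen member to the phenyl member lowers the barrier in electronic energy above the separated molecules at ωB97M-V/def2-TZVP//B3LYP-D3(BJ)/def2-SVP in the gas phase by 2.2 kcal/mol, from 12.3 kcal/mol to 10.1 kcal/mol.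

Now the transition states, one member at a time. For the progress of the bonds, the bond orders are of Wiberg's kind, in the IAO basis, at B3LYP-D3(BJ)/def2-SVP. Where on the path does each saddle point lie? The transition state is early in both members.

The bond to look at next is C8-C1, beside its partner C2-C7. In the optimised hydrogen structure, C2-C7 at the transition state of the hydrogen member, 2.43 Å, is shorter than C8-C1, 2.48 Å. For the phenyl member, C2-C7 at the transition state of the phenyl member, 2.43 Å, is shorter than C8-C1, 2.49 Å.

How far has each bond come within its own member? C2-C7 and C8-C1 are about equally far along at the transition state of the hydrogen member, and at the transition state of the phenyl member, C2-C7 and C8-C1 are about equally far along. Set side by side, the two members are about the same in the C8-C1 distance, the C2-C7 distance, the share of its change in bond order that C8-C1 has made and the share of its change in bond order that C2-C7 has made, all at the transition state.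

Where does each step end? The reaction energy in electronic energy between the separate, relaxed molecules of the two sides at ωB97M-V/def2-TZVP//B3LYP-D3(BJ)/def2-SVP in the gas phase for the hydrogen member, -93.5 kcal/mol, and that for the phenyl member, -94.1 kcal/mol, are about the same.

The barrier can be read once more with the method that produced the geometries. The barrier in electronic energy above the separated molecules at B3LYP-D3(BJ)/def2-SVP in the gas phase for the phenyl member, 7.1 kcal/mol, is lower than that for the hydrogen member, 10.2 kcal/mol.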